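`COc1ccc([N+:4](=[CH2:6])[C-:8](C#N)[C:7](C)=[O:1])cc1`

A: N4 carries an aryl ring with a para methoxy group, and it is bonded to C6 and C8. C6 is a bare methylene end, double-bonded to N4. C8 carries the cyano group and the acetyl carbon C7, and C7 holds a methyl group and the carbonyl oxygen O1. N4 bears a formal plus charge and C8 a formal minus charge. The step as drawn: `COc1ccc([N+:4](=[CH2:6])[C-:8](C#N)[C:7](C)=[O:1])cc1>>COc1ccc([N:4]2[CH2:6][O:1][C:7](C)=[C:8]2C#N)cc1`

B: What has to change between the two sides?

A: C6-O1 forms, which ties the methylene end to the carbonyl oxygen, and a ring of five atoms closes through N4, C6, O1, C7 and C8. N4-C6 drops to a single bond, C7-O1 drops to a single bond, and C8-C7 rises to a double bond. Both formal charges are gone on the right. The step drawn here, read from left to right, is a ring closure of an acyl azomethine ylide to a 4-oxazoline.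

B: Where was the geometry found? How high is the barrier to that new bond, and how far does the number differ from one level of theory to the next?

A: The saddle point and the minima on both sides were optimised at B3LYP-D3(BJ)/def2-SVP, and each other level is a single point on those geometries. Unless something else is named, barriers are counted from the reactant at its lowest located minimum and given in electronic energy, in the gas phase, at B3LYP-D3(BJ)/def2-SVP.

B: Shifts before barriers, then. What does the dispersion term do?

A: At B3LYP-D3(BJ)/def2-SVP, in electronic energy, the D3(BJ) dispersion term moves the barrier, counted from the reactant at its lowest located minimum, by 0.2 kcal/mol: the two values count as about the same.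

B: And the other single point, with its own functional and its own basis set?

A: Set against B3LYP-D3(BJ)/def2-SVP, ωB97M-V/def2-TZVP//B3LYP-D3(BJ)/def2-SVP lowers the barrier, counted from the reactant at its lowest located minimum, by 1.5 kcal/mol; both barriers are in electronic energy in the gas phase.

B: Now the barriers themselves, in that same order of levels. What does the closing of the ring cost?

A: For the closing of C6-O1, level after level on the same structures (the saddle point and the minima on both sides, from B3LYP-D3(BJ)/def2-SVP), the barrier in electronic energy above the reactant at its lowest located minimum in the gas phase reads 6.8 kcal/mol at B3LYP-D3(BJ)/def2-SVP, 6.6 kcal/mol at B3LYP/def2-SVP and 5.3 kcal/mol at ωB97M-V/def2-TZVP.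

B: And the two ends of the step, the open form and the ring? How do they stand to each other in energy?

A: Going from `C=[N+](c1ccc(OC)cc1)[C-](C#N)C(C)=O` to `COc1ccc(N2COC(C)=C2C#N)cc1`, the calculation arrives at a reaction energy of -6.3 kcal/mol in electronic energy between the reactant and the product, each at its lowest located minimum at B3LYP-D3(BJ)/def2-SVP in the gas phase.

B: And the single points?

A: The first of them carries a reaction energy of -7.3 kcal/mol in electronic energy between the reactant and the product, each at its lowest located minimum at B3LYP/def2-SVP//B3LYP-D3(BJ)/def2-SVP in the gas phase. The second carries a reaction energy of -11.6 kcal/mol in electronic energy between the reactant and the product, each at its lowest located minimum at ωB97M-V/def2-TZVP//B3LYP-D3(BJ)/def2-SVP in the gas phase.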